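`C/[N+:4]([CH2-:1])=[CH:5]\[C:7](C)=O.C/[CH:2]=[CH:3]\CO`

I have to make two bonds, C5-C3 and C1-C2, in `C/[N+:4]([CH2-:1])=[CH:5]\[C:7](C)=O.C/[CH:2]=[CH:3]\CO>>C[N:4]1[CH2:1][C@H:2](C)[C@H:3](CO)[C@@H:5]1[C:7](C)=O`. Nothing on the drawing breaks outright. C3-C2 drops to a single bond, and so does N4-C5.

The step drawn here, read from left to right, is a 1,3-dipolar cycloaddition of an azomethine ylide to an alkene.

I take the partners one at a time. One partner is `C/[N+:4]([CH2-:1])=[CH:5]\[C:7](C)=O`. N4 carries the formal positive charge and a methyl group. C1 is a methylene end with the formal negative charge, bonded to N4. C5 stands double-bonded to N4, and it carries one hydrogen and C7. C7 is a carbonyl carbon with a methyl group on it. The other partner is `C/[CH:2]=[CH:3]\CO`. C2 and C3 are the two alkene carbons. C2 bears a methyl group. C3 bears a hydroxymethyl group.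

Now I pair the ends. C1 goes to C2. C5 goes to C3. So a ring closes. I count its atoms in the drawn product: N4, C1, C2, C3, C5. That makes five, and `C[C:7](=O)[C@H:5]1[C@@H:3](CO)[C@@H:2](C)[CH2:1][N:4]1C` is a five-membered ring with N4 carrying its methyl group and no formal charge. C5 keeps the carbonyl side chain, C2 keeps its methyl group, and C3 keeps its hydroxymethyl group. The drawing stops there, and I turn to the calculation. Its transition state is endo, with the C7 carbonyl group s-cis to the N4-C5 double bond.

The setting, unless another is named: electronic energy, B3LYP-D3(BJ)/def2-SVP, the gas phase, with a barrier measured from the complex of the two partners. By bond order is meant the Wiberg bond order in the IAO basis, by charge the IAO charge.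

I look at C5-C3 and C1-C2 along the path. At 26% of the stretch of the path in which the bonds change, the electronic energy at B3LYP-D3(BJ)/def2-SVP in the gas phase is 9.2 kcal/mol above the complex of the two partners, with C5-C3 at 2.64 Å (bond order 0.13), C1-C2 at 2.38 Å (0.20). Where does the transition state lie? 38% of the stretch of the path in which the bonds change lies before the transition state. How far have the bond changes come there? Judged by how far the bond changes have come at the transition state, 31% on average (under 40% early, over 60% late), the transition state is early; the per cent of the stretch says where it lies on the way, which is another measure. How high is the barrier? The calculation gives a 10.8 kcal/mol barrier at B3LYP-D3(BJ)/def2-SVP in the gas phase, in electronic energy, above the complex of the two partners. Right beside it stands a 13.1 kcal/mol barrier at ωB97M-V/def2-TZVP//B3LYP-D3(BJ)/def2-SVP in the gas phase, in electronic energy, above the complex of the two partners. The path runs in one stage.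

I go on past the saddle point. My eyes stay on C5-C3 and C1-C2. At 75% of the stretch of the path in which the bonds change, the electronic energy at B3LYP-D3(BJ)/def2-SVP in the gas phase is 9.5 kcal/mol below the complex of the two partners, with C5-C3 at 2.12 Å (bond order 0.63), C1-C2 at 1.65 Å (0.91). At 75% of that stretch the path is not yet at its end: the energy there lies 24.6 kcal/mol above the minimum at the product end of the path. The step as a whole carries a -34.1 kcal/mol reaction energy at B3LYP-D3(BJ)/def2-SVP in the gas phase, in electronic energy, between the minima at the two ends of the path. For steps of this kind the more reliable ωB97M-V/def2-TZVP puts the reaction energy about 9 kcal/mol lower than B3LYP-D3(BJ)/def2-SVP does, which would make it about -43 kcal/mol for this step.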